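`[H]/N=[C:6](\[NH:4][C:7]#N)[NH:5]N`

The bonds to be made and broken are those between the labelled atoms N4, N5, C6 and C7 in the reaction `[H]/N=[C:6](\[NH:4][C:7]#N)[NH:5]N>>N#[C:7][NH:5]N.N=[C:6]=[NH:4]`. In this step, as in every member of its class, a carbon-nitrogen bond forms, two carbon-nitrogen bonds break and a carbon-nitrogen single bond becomes a double bond; the members are steps that start from one molecule, all from a public data set and recomputed here. Of a structure only the changing bonds, and which of them have an atom in common, decide on membership; 10 non-hydrogen atoms is the largest member's size. The reactant is a neutral open chain built on C6, a carbon with three nitrogen neighbours: an imine nitrogen bearing hydrogen, joined by a double bond, and N4 and N5, each joined by a single bond. N4 bears one hydrogen and the cyano group, whose carbon is C7. N5 bears one hydrogen and an amino group. The new bond is N5-C7, which links the cyano carbon to the nitrogen with the amino group. N4-C7 breaks, which parts the cyano group from N4. N5-C6 breaks, and the one molecule becomes two. N4-C6 rises to a double bond. At the saddle point the reacting atoms N4, C6, N5 and C7 form a ring of four atoms. One product is a hydrazine in which N5 now bears the cyano group; the other is carbodiimide, in which C6 bears two double bonds and N4 bears one hydrogen. In this class one molecule passes through the saddle point; level, geometries and harmonic frequencies: B3LYP-D3(BJ)/def2-SVP, gas phase; both barriers count from the minimum at the reactant end of the path. Zero-point energy is what a molecule's vibrations keep at absolute zero; a barrier takes in its change from starting point to saddle point. The electronic barrier of this step, 58.5 kcal/mol, becomes 57.3 kcal/mol with zero-point energy: the correction amounts to -1.2 kcal/mol. Among 156 steps of this class the correction runs from -3.6 kcal/mol to -1.6 kcal/mol in four cases of five, with -2.5 kcal/mol as its median; the step told here lies over that range. The rule to carry over: electronic barrier less 2.5 kcal/mol gives the barrier with zero-point energy, within 1.1 kcal/mol for at least four in five counted steps. The rule's answer for this step is 56.0 kcal/mol, the calculated barrier 57.3 kcal/mol; they part by 1.3 kcal/mol: outside the margin.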